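A diazo compound that carries a trimethylsilyl group on its carbon meets an allyl methyl ether, and the product as drawn is a five-membered ring with an azo unit: `C[Si](C)(C)[CH:2]=[N+:5]=[N-:8].COC[CH:4]=[CH2:7]>>COC[C@@H:4]1[C@@H:2]([Si](C)(C)C)[N:5]=[N:8][CH2:7]1`. Two bonds form, C2-C4 and N8-C7. In the calculation where the path begins, the two partners lie side by side in one complex.

In the order reactant end of the path, transition state, product end, the bonds that change have these Wiberg orders (IAO basis, at B3LYP-D3(BJ)/def2-SVP): C2-C4 0.01, 0.37, 0.97; N8-C7 0.01, 0.35, 0.99; C2-N5 1.46, 1.30, 1.01; C4-C7 1.97, 1.55, 0.99; N5-N8 2.33, 2.24, 1.93. A synchronicity of 1 would mean that the bonds that form or break (C2-C4 and N8-C7) have all gone through the same share of their change in bond order at the transition state; it is 0.95, and the bonds that only change their order are not counted in it. The reacting atoms form a ring of five atoms at the transition state. C2-C4 joins the silyl-bearing carbon of the diazo compound to the alkene carbon that holds the methoxymethyl group. C2-C4 makes up 58% of the stretching of the two forming bonds in the transition state's imaginary mode (451i cm-1): the largest share.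

Again reactant end, transition state, product end of the path: the labelled atoms' IAO charges, at B3LYP-D3(BJ)/def2-SVP, in e: C2 -0.56, -0.40, -0.31; N5 0.24, 0.12, -0.11; N8 -0.18, -0.12, -0.13; C4 -0.12, -0.14, -0.12; C7 -0.28, -0.32, -0.18. N5 is the central nitrogen of the diazo group, drawn with a formal positive charge between the carbon and the terminal nitrogen; the computed charges show that on the way to the transition state N5 has become more negative by 0.12 e: the largest such shift among the labelled atoms. C2 is the diazo carbon, bonded to silicon, to one hydrogen and to N5. For this carbon the calculation finds that among the labelled atoms C2 has become more positive by 0.16 e on the way to the transition state, more than any other. Added up over the changing bonds that end at one atom, the Wiberg orders at the reactant end of the path, at the transition state and at the product end come to: N5 (C2-N5 and N5-N8): 3.79, 3.54, 2.94, at the transition state neither lowest nor highest by as much as 0.10; C2 (C2-C4 and C2-N5): 1.47, 1.67, 1.98, at the transition state neither lowest nor highest by as much as 0.10. From the free diazo compound and the free allyl ether, the closure of the ring has a 16.0 kcal/mol barrier in electronic energy above the separated molecules at ωB97M-V/def2-TZVP//B3LYP-D3(BJ)/def2-SVP in the gas phase.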